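What exactly changes between the two sides of this step, bond by bond?

Start with the drawing: `C[C:3]#[N+:9][N-:7]/[C:5](C)=[N:8]/c1ccccc1F>>C[c:3]1[n:9][n:7][c:5](C)[n:8]1-c1ccccc1F`. The step drawn here, read from left to right, is a ring closure of an N-imidoyl nitrile imine to a 4H-1,2,4-triazole.

A methyl group sits on C3, at the nitrile end of the open chain, and another methyl group sits on C5, the imidoyl carbon. N8, the imidoyl nitrogen, carries an ortho-fluorophenyl group, with the fluorine on the ring carbon next to the one bonded to N8. The molecule on the left is an open chain with separated formal charges: plus on N9 and minus on N7. Its backbone runs C3, N9, N7, C5, N8, and C3 and N8 are the two ends of that run. The molecule on the right is neutral, with no formal charges, and has a five-membered ring of two carbons and three nitrogens. One new bond appears: C3-N8 forms, and it closes the ring. No drawn bond breaks. In a Kekulé drawing of the ring, C3-N9, a triple bond on the left, drops to a double bond. C5-N8 drops to a single bond, and N7-C5 rises to a double bond.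

In this class one molecule becomes another; everything here is at B3LYP-D3(BJ)/def2-SVP in the gas phase, the geometries and harmonic frequencies too; both reaction energies are differences between the reactant and the product, each at its lowest located minimum, product side less reactant side; free energies are for ideal gases at 298.15 K, each species at 1 atm. A correction of +4.5 kcal/mol leads from this step's reaction energy of -50.3 kcal/mol in electronic energy to -45.8 kcal/mol in free energy. Of this correction +1.3 kcal/mol is zero-point energy and thermal enthalpy and +3.2 kcal/mol the entropy term. Taking every class together, over 14,077 computed steps in which one molecule becomes another, none larger than 26 non-hydrogen atoms, the median of the corrections is 0.0 kcal/mol and four in five fall between -1.7 kcal/mol and +2.8 kcal/mol; where no class is known, nothing is added to the electronic reaction energy; keep a margin of 2.8 kcal/mol. Within the class, over 33 counted steps, the correction has its median at +4.6 kcal/mol; +4.1 kcal/mol to +6.1 kcal/mol holds four of five; this step's own correction lies inside that range. With the class known, add 4.6 kcal/mol to a further step's electronic reaction energy to get the one in free energy, with a margin of 1.5 kcal/mol, that range's farthest reach from its median; the two margins come from how far the corrections scatter; the error of the level itself is in neither. Here the rule by the count of molecules leaves -50.3 kcal/mol as it stands, and the calculation gives -45.8 kcal/mol: a gap of 4.5 kcal/mol, outside that rule's margin of 2.8 kcal/mol. The class's rule on this step: -50.3 kcal/mol plus 4.6 kcal/mol gives -45.7 kcal/mol, 0.1 kcal/mol from the computed -45.8 kcal/mol, inside the class's margin of 1.5 kcal/mol; the nearer estimate is the class's. B3LYP-D3(BJ)/def2-SVP puts this step's electronic reaction energy too high: on the same geometries ωB97M-V/def2-TZVP gives -57.4 kcal/mol.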